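The reaction as drawn, `CC(=O)[N-:3]/[N+:2](C)=[N:7]/C.C[C:1]#[CH:9]>>CC(=O)[N:3]1[N:2](C)[N:7](C)[C:1](C)=[CH:9]1`, places an acetyl group on N3 and one methyl group each on N2 and N7, while the alkyne bears a methyl group on C1 and a hydrogen on C9. The step drawn here, read from left to right, is a 1,3-dipolar cycloaddition of an azimine to an alkyne. The azimine `C/[N:7]=[N+:2](\C)[N-:3]C(C)=O` is an open chain of three nitrogen atoms, with N3 and N7 as its two ends and N2 in the middle. N3 carries the formal negative charge, N2 carries the formal positive charge, and N2 is joined to N7 by a double bond. The alkyne `[CH:9]#[C:1]C` is propyne, with its triple bond between C1 and C9. The product side holds one molecule, `CC(=O)[N:3]1[CH:9]=[C:1](C)[N:7](C)[N:2]1C`, a five-membered ring of N3, N2, N7, C1 and C9, drawn with no formal charges. Two bonds form: N7-C1 links the methyl-bearing nitrogen end of the chain to the methyl-bearing alkyne carbon, and N3-C9 links the acetyl-bearing nitrogen end to the alkyne carbon with the hydrogen. The alkyne has two possible orientations towards the chain, and the drawing shows this one alone. N7-N2 drops to a single bond. C1-C9 drops to a double bond. In this class two molecules become one; both reaction energies are differences between the separate, relaxed molecules of the two sides, product side less reactant side; the geometries, the harmonic frequencies and the energies all come from one level, B3LYP-D3(BJ)/def2-SVP in the gas phase. This step has an electronic reaction energy of -66.1 kcal/mol; with zero-point energy it stands at -61.6 kcal/mol: a correction of +4.5 kcal/mol. Zero-point energy is what vibrations hold even at absolute zero; where two molecules join, part of their translation and rotation turns into new vibrations, which add to the product side's zero-point energy. Across all classes, over 22,029 computed steps in which two molecules become one (none larger than 28 non-hydrogen atoms), the middle one of the corrections is +4.5 kcal/mol; four in five stay between +3.4 kcal/mol and +5.6 kcal/mol; for a similar step of a class not counted here: add 4.5 kcal/mol to its electronic reaction energy; margin 1.1 kcal/mol. That margin comes from the classes counted, most of them cycloadditions, and holds less often outside them. Within the class, over 413 counted steps, the correction has its median at +4.1 kcal/mol; +3.6 kcal/mol to +4.5 kcal/mol holds four of five; this step's own correction lies at the upper end of that range. For a further step of the class: add 4.1 kcal/mol to its electronic reaction energy to obtain the one with zero-point energy; margin 0.5 kcal/mol, that range's farthest reach from its median; the margins told here describe the correction's spread, not the reaction energy's accuracy. On this step the rule by the count of molecules gives -61.6 kcal/mol, which is the computed value to the tenth. With the class known, -66.1 kcal/mol plus 4.1 kcal/mol comes to -62.0 kcal/mol, which leaves 0.4 kcal/mol to the computed -61.6 kcal/mol, inside the class's margin of 0.5 kcal/mol; of the two the rule by the count of molecules lands nearer.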